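`COC(=O)C[N:8]=[N+:7]=[N-:2].Clc1cccc([C:4]#[N:1])c1`

Five atoms make up the ring in which the bonds change: N8, N7 and N2 from the azide, C4 and N1 from the cyano group. Here is the reaction as drawn: `COC(=O)C[N:8]=[N+:7]=[N-:2].Clc1cccc([C:4]#[N:1])c1>>COC(=O)C[n:8]1[n:7][n:2][n:1][c:4]1-c1cccc(Cl)c1`. The step drawn here, read from left to right, is a 1,3-dipolar cycloaddition of an organic azide to a cyano group.

The azide partner `COC(=O)C[N:8]=[N+:7]=[N-:2]` is a short chain: a methyl ester, a methylene carbon, and then three nitrogens in a row, with N8 on the methylene carbon, N7 in the middle with the formal plus charge, and N2 at the tip with the formal minus charge. The cyano partner `[N:1]#[C:4]c1cccc(Cl)c1` is a benzene ring with a chlorine on it and a cyano group, with C4 bonded to the benzene ring, N1 at the open end, and a triple bond between the two. Two bonds form: N8-C4 and N2-N1. No link between atoms breaks in this drawing: N8, N7 and N2 stay in their chain, and C4 stays joined to N1. The two ends of the azide chain each take one atom of the cyano group, so a ring closes. In the product `COC(=O)C[n:8]1[n:7][n:2][n:1][c:4]1-c1cccc(Cl)c1` the ester chain hangs on N8 and the chlorinated benzene ring hangs on C4, two neighbouring ring atoms. The ester group and the chlorine stand as drawn on both sides of the arrow.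

For what comes, unless something else is named, barriers are counted from the complex of the two partners and given in electronic energy, in the gas phase, at B3LYP-D3(BJ)/def2-SVP. Charges are IAO charges and bond orders are Wiberg bond orders in the IAO basis.

Take the distances N8-C4 and N2-N1: 26% into the stretch of the path in which the bonds change, the electronic energy at B3LYP-D3(BJ)/def2-SVP in the gas phase stands at 24.9 kcal/mol above the complex of the two partners; N8-C4 is 2.09 Å long (bond order 0.24), N2-N1 is 2.23 Å long (0.20).

Where does the transition state lie? The transition state comes at 40% of the stretch of the path in which the bonds change.

How high does it stand? The calculation finds a barrier that comes to 27.5 kcal/mol in electronic energy above the complex of the two partners at B3LYP-D3(BJ)/def2-SVP in the gas phase. Right beside that stands a barrier that comes to 30.2 kcal/mol in electronic energy above the complex of the two partners at ωB97M-V/def2-TZVP//B3LYP-D3(BJ)/def2-SVP in the gas phase.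

How far have the two new bonds come at that saddle point? At the transition state the two forming bonds stand, on average, at 30% of their change in bond order; under 40% counts as early and over 60% as late, so it is early; the per cent of the stretch measures something else, the place on the way. The path runs in one stage.

Look once more at N8-C4 and N2-N1: 77% into the stretch of the path in which the bonds change, the electronic energy at B3LYP-D3(BJ)/def2-SVP in the gas phase stands at 3.9 kcal/mol above the complex of the two partners; N8-C4 is 1.49 Å long (bond order 0.99), N2-N1 is 1.74 Å long (0.89). From the point at 77% of that stretch the energy has 27.8 kcal/mol yet to fall to the minimum at the product end of the path. The path as a whole has a reaction energy of -23.9 kcal/mol in electronic energy between the minima at the two ends of the path at B3LYP-D3(BJ)/def2-SVP in the gas phase.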